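`C[N-:7][N+:5]#[C:3]c1ccccc1.C[N:2]=[CH2:1]`

Student: How much does the barrier of this step depend on the level of theory?

Tutor: Begin with the ring of atoms in which the bonds change: at the saddle point the reacting atoms N7, N5, C3, N2 and C1 form a ring of five atoms, and they come from the two partners of this reaction: `C[N-:7][N+:5]#[C:3]c1ccccc1.C[N:2]=[CH2:1]>>C[N:7]1[N:5]=[C:3](c2ccccc2)[N:2](C)[CH2:1]1`. As drawn, from left to right, this step is a 1,3-dipolar cycloaddition of a nitrile imine to an imine.

Now read the structures. In the first partner a chain of three atoms runs from N7, which bears a methyl group and the negative formal charge, through N5, with the positive formal charge, to C3, which bears the phenyl group. The second partner has a double bond between N2, which bears a methyl group, and C1, the methylene end. Two bonds must form, and C3-N2 and N7-C1 are their names. N2-C1 drops to a single bond. C3-N5 is drawn triple on the left and double on the right. The product is a ring of five atoms.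

The saddle point and the minima on both sides were optimised at B3LYP-D3(BJ)/def2-SVP, and every other level here is a single point on those geometries. That leaves two open questions. What does each of the other levels do to the barrier, and how high does the barrier stand at each one?

The level is B3LYP-D3(BJ)/def2-SVP in the gas phase and the energies are given in electronic energy, unless something else is named; a barrier is counted from the complex of the two partners. We take the levels one functional after another, and the change of basis set comes at the end. Begin with the level that carries the same basis set: set against B3LYP-D3(BJ)/def2-SVP, B3LYP/def2-SVP//B3LYP-D3(BJ)/def2-SVP raises the barrier, counted from the complex of the two partners, by 2.0 kcal/mol, both in electronic energy in the gas phase. The next level keeps that basis set too, and here set against B3LYP-D3(BJ)/def2-SVP, PBE0-D3(BJ)/def2-SVP//B3LYP-D3(BJ)/def2-SVP moves the barrier, counted from the complex of the two partners, by 0.4 kcal/mol, which counts as about the same, both in electronic energy in the gas phase. The remaining level brings a new basis set along with its new name, and here set against B3LYP-D3(BJ)/def2-SVP, M06-2X/6-311+G(d,p)//B3LYP-D3(BJ)/def2-SVP raises the barrier, counted from the complex of the two partners, by 2.9 kcal/mol, both in electronic energy in the gas phase.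

Now for the barriers themselves, in that order. The starting point is a barrier of 6.3 kcal/mol in electronic energy above the complex of the two partners at B3LYP-D3(BJ)/def2-SVP in the gas phase. The first single point gives a barrier of 8.3 kcal/mol in electronic energy above the complex of the two partners at B3LYP/def2-SVP//B3LYP-D3(BJ)/def2-SVP in the gas phase. The second has a barrier of 5.9 kcal/mol in electronic energy above the complex of the two partners at PBE0-D3(BJ)/def2-SVP//B3LYP-D3(BJ)/def2-SVP in the gas phase. The third brings a barrier of 9.2 kcal/mol in electronic energy above the complex of the two partners at M06-2X/6-311+G(d,p)//B3LYP-D3(BJ)/def2-SVP in the gas phase.

What about the two ends of the path, the complex and the ring product? The level of the geometry has a -54.2 kcal/mol reaction energy in electronic energy between the minima at the two ends of the path at B3LYP-D3(BJ)/def2-SVP in the gas phase. The first single point gives a -51.6 kcal/mol reaction energy in electronic energy between the minima at the two ends of the path at B3LYP/def2-SVP//B3LYP-D3(BJ)/def2-SVP in the gas phase. The second has a -63.8 kcal/mol reaction energy in electronic energy between the minima at the two ends of the path at PBE0-D3(BJ)/def2-SVP//B3LYP-D3(BJ)/def2-SVP in the gas phase. The third brings a -59.2 kcal/mol reaction energy in electronic energy between the minima at the two ends of the path at M06-2X/6-311+G(d,p)//B3LYP-D3(BJ)/def2-SVP in the gas phase.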